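Amino groups sit on both carbons of the double bond in this open-chain molecule, a ketone carbonyl stands next to that double bond, and a hydroxymethyl group sits on the other side of the carbonyl: `N/[CH:8]=[C:5](\N)[C:3](=O)[CH2:1]O>>N[C@H:8]1[C:3](=O)[C@:5]1(N)[CH2:1]O`. A class means here the same pattern of bonds that form, break or change their order, between the same elements; its members are steps of two public data sets, computed anew.

Read the chain from one end to the other. C8 carries one hydrogen and an amino group, and it is double-bonded to C5. C5 carries the second amino group and no hydrogen, and a single bond ties it to C3. C3 is the ketone carbon, with its oxygen on a double bond, and it holds C1 by a single bond. C1 is a methylene carbon that bears a hydroxyl group. All four reacting atoms are carbons of this chain. The step is an isomerisation: nothing enters and nothing leaves. Both nitrogens and both oxygens stay on the carbons that hold them in the reactant, C8 keeps its one hydrogen, and C1 keeps its two.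

Two bonds form and one breaks. C1-C3 breaks and C1-C5 forms, and the hydroxymethyl group shifts by one carbon, from C3 to C5. C3-C8 forms, joining the ketone carbon to the other end of the old double bond. C5-C8 drops to a single bond. C3 and C5 stay bonded on both sides of the arrow.

What is new in the product, `N[C@H:8]1[C:3](=O)[C@:5]1(N)[CH2:1]O`, is a three-membered ring of C3, C5 and C8, a cyclopropanone. In that ring C3 bears the ketone oxygen, C5 bears an amino group and the hydroxymethyl group, and C8 bears an amino group and a hydrogen.

On geometries from B3LYP-D3(BJ)/def2-SVP throughout: electronic energies in the gas phase, with barriers from the minimum at the reactant end of the path. From M06-2X/def2-TZVP to ωB97M-V/def2-TZVP this step's barrier goes from 90.0 kcal/mol to 91.0 kcal/mol: by +1.0 kcal/mol. The class's own record, 256 steps computed alike: a median move of +0.8 kcal/mol, eight of ten from -0.4 kcal/mol to +2.1 kcal/mol: this step lies inside that span. In eight of ten or more of these steps the class's median, added to the barrier at M06-2X/def2-TZVP, gave the barrier at ωB97M-V/def2-TZVP to within 1.3 kcal/mol: on a next step of the class computed alike allow for that much. On this step itself 90.0 kcal/mol with the median added gives 90.8 kcal/mol, 0.2 kcal/mol from the 91.0 kcal/mol at ωB97M-V/def2-TZVP: within that allowance; without the median added the miss is 1.0 kcal/mol; this step is itself among the 256 steps counted.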